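`C[CH:9]=[C:4]=O.N#Cc1cccc([CH:2]=[O:7])c1`

Notes to self on the ketene and aldehyde ring closure, starting from what is on the reacting atoms. On the ketene side, C9 carries one hydrogen and the group that varies, and it is double-bonded to C4. C4 carries no hydrogen; its other partner is the ketene oxygen, also through a double bond. On the aldehyde side, C2 carries one hydrogen and a benzene ring, and it is double-bonded to O7. That ring has a cyano group meta to C2. The aldehyde is the same in all four members: `N#Cc1cccc(C=O)c1`. Only the ketene changes.

The methyl member can serve as the template: `C[CH:9]=[C:4]=O.N#Cc1cccc([CH:2]=[O:7])c1>>C[C@@H:9]1[C:4](=O)[O:7][C@H:2]1c1cccc(C#N)c1`. C9-C2 forms and C4-O7 forms, and that ties C9, C4, O7 and C2 into one ring. C9-C4 drops to a single bond, and C2-O7 drops to a single bond. C4 keeps its double bond to the other oxygen. The drawn product has a four-membered ring that holds one oxygen and a carbonyl group. Its methyl version is `C[C@@H:9]1[C:4](=O)[O:7][C@H:2]1c1cccc(C#N)c1`. C9 and C2 are both drawn as stereocentres in every product.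

Now for what differs. The four ketenes are `C[CH:9]=[C:4]=O` for the methyl member, `O=[C:4]=[CH:9]F` for the fluoro member, `O=[C:4]=[CH:9]Cl` for the chloro member and `O=[C:4]=[CH:9]Br` for the bromo member. The group stands directly on C9, one bond away from C4, on the atom that ends up bonded to C2. As drawn, the members sort into two sets. In the fluoro, chloro and bromo members a halogen atom is bonded straight to C9, and in the methyl member a carbon atom is.

The forecaster reasoned that O7 would attack C4 while C9-C2 was still long. The forecaster thought the cyano group would make O7 a rather weak nucleophile, and it reasoned that the barrier would then depend mainly on the ketene. The forecaster expected negative charge to gather on C9, and it argued that a group able to tolerate that charge would lower the barrier. The methyl group should push electron density into the ketene and make C4 less electrophilic. The forecaster expected that the methyl member would have the highest barrier. All three halogens should withdraw electrons inductively, and the forecaster expected that each would be faster than the methyl member. The forecaster argued that fluorine would tolerate the charge on C9 least among them because its lone pairs would repel it. It reasoned that chlorine and bromine would accommodate that charge better, with bromine the most polarizable of the three. The forecaster judged that the bromo member would have the lowest barrier, with the chloro member next and the fluoro member after that.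

Before any number, the convention. Barriers are counted from the separated molecules; unless something else is named they are given in electronic energy, in the gas phase, at ωB97M-V/def2-TZVP//B3LYP-D3(BJ)/def2-SVP.

On the barriers: the blind forecast that the barriers would rise in the order the bromo member, the chloro member, the fluoro member and the methyl member does not hold: in rising order of the barrier in electronic energy above the separated molecules at ωB97M-V/def2-TZVP//B3LYP-D3(BJ)/def2-SVP in the gas phase: the fluoro member, 11.7 kcal/mol; the chloro member, 16.9 kcal/mol; the bromo member, 18.6 kcal/mol; the methyl member, 23.0 kcal/mol. The spread across the series comes to a range of 11.3 kcal/mol between the lowest and the highest value of the barrier in electronic energy above the separated molecules at ωB97M-V/def2-TZVP//B3LYP-D3(BJ)/def2-SVP in the gas phase in the series. Beside that stands a range of 10.1 kcal/mol between the lowest and the highest value of the barrier in electronic energy above the separated molecules at B3LYP-D3(BJ)/def2-SVP in the gas phase in the series.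

What else differs from member to member? One quantity at a time, beginning at the saddle points. First stop, with one convention: the bond orders are of Wiberg's kind, in the IAO basis and the charges are IAO charges, at B3LYP-D3(BJ)/def2-SVP.

How far has C4-O7 come in each member? In rising order of the share of its change in bond order that C4-O7 has made at the transition state: the fluoro member, 40%; the chloro member, 51%, and the bromo member, 54%, and the methyl member, 55%, about the same. And C9-C2, the other new bond? C9-C2 has made 19% of its change in bond order at the transition state of the fluoro member, and C9-C2 has made 21% of its change in bond order at the transition state of the chloro member. C9-C2 has made 23% of its change in bond order at the transition state of the bromo member, and C9-C2 has made 26% of its change in bond order at the transition state of the methyl member. What about the distances for that same bond? In the optimised structures the calculation puts C9-C2 at 2.55 Å at the transition state of the methyl member and C9-C2 at 2.57 Å at the transition state of the fluoro member. Next to them stand C9-C2 at 2.57 Å at the transition state of the chloro member and C9-C2 at 2.54 Å at the transition state of the bromo member.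

Setting the two new bonds side by side gives three facts. C4-O7 is further along than C9-C2 at the transition state of the methyl member, and C4-O7 is further along than C9-C2 at the transition state of the chloro member. At the transition state of the bromo member, C4-O7 is further along than C9-C2. As for position on the path, the transition state of the methyl member is central, and the transition state of the fluoro member is early. The transition state of the chloro member is early, and the transition state of the bromo member is early.

Now the charges, atom by atom. Start with the ketene carbon that O7 bonds to: in rising order of the charge on C4 at the transition state: the fluoro member, 0.40 e; the chloro member, 0.43 e, and the methyl member, 0.43 e, and the bromo member, 0.44 e, about the same. On the aldehyde side, the methyl member has 0.18 e on C2 at the transition state of the methyl member and -0.33 e on O7. The fluoro member carries 0.20 e on C2 at the transition state of the fluoro member and -0.34 e on O7. The chloro member has 0.19 e on C2 at the transition state of the chloro member and -0.32 e on O7. For the bromo member there is 0.18 e on C2 at the transition state of the bromo member and -0.32 e on O7. Then the atom that holds the varied group: in rising order of the charge on C9 at the transition state: the bromo member, -0.40 e; the chloro member, -0.34 e; the methyl member, -0.28 e; the fluoro member, -0.04 e. Does the charge on C9 at the transition state go along with the barrier? Among the four members, in four of the six pairs that differ in both, the lower barrier in electronic energy above the separated molecules at ωB97M-V/def2-TZVP//B3LYP-D3(BJ)/def2-SVP in the gas phase goes with the less negative charge on C9 at the transition state, in the other two with the more negative: the two do not go one way together.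

Now the reaction energies. In rising order of the reaction energy in electronic energy between the separate, relaxed molecules of the two sides at ωB97M-V/def2-TZVP//B3LYP-D3(BJ)/def2-SVP in the gas phase: the fluoro member, -41.6 kcal/mol; the chloro member, -34.7 kcal/mol; the bromo member, -33.3 kcal/mol; the methyl member, -32.1 kcal/mol. Does the reaction energy go along with the barrier here? Among the four members, the reaction energy between the separate, relaxed molecules of the two sides rises with the barrier in electronic energy above the separated molecules at ωB97M-V/def2-TZVP//B3LYP-D3(BJ)/def2-SVP in the gas phase.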